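`[CoH:6]<-1(<-[P:1](c2ccccc2)(c2ccccc2)c2ccccc2)(<-[C-:3]#[O+])(<-[CH2:4]=[CH:5]1Cn1ncc2n(c(C)nc2)c1=O)<-[C-]#[O+]`

The organic partner is a terminal alkene, held side-on by Co6 through C4 and C5, and C5 carries a methylene group that ends in a fused nitrogen heterocycle. You asked what the hydride on cobalt does to this alkene. Here is the step.

`[CoH:6]<-1(<-[P:1](c2ccccc2)(c2ccccc2)c2ccccc2)(<-[C-:3]#[O+])(<-[CH2:4]=[CH:5]1Cn1ncc2n(c(C)nc2)c1=O)<-[C-]#[O+]>>[Co:6]([CH2:4][CH2:5]Cn1ncc2n(c(C)nc2)c1=O)(<-[P:1](c1ccccc1)(c1ccccc1)c1ccccc1)(<-[C-]#[O+])<-[C-:3]#[O+]`

What happens here is a hydride shift from cobalt to the inner carbon of a bound alkene. C5-H6 forms while Co6-H6 and Co6-C5 turn into an agostic contact. Though it is not drawn, at the end H6 and C5 are still held by Co6, an agostic contact. A neural network potential named OrbMol v2 gave both geometries and energies; OrbMol v2 was fitted to ωB97M-V/def2-TZVPD, and a small network trained at that level on similar steps corrected both geometries and energies. In the starting complex Co6 bears triphenylphosphine and two carbon monoxide ligands. On Co6, P1 starts opposite H6, and at the end it still stands opposite H6. The alkene starts turned across the bond from Co6 to H6 and has not fully lined up at the saddle point.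

The forecaster was given the structures, the type of step, the method and a remark on the start, but no number. The forecaster read the start as an electron-saturated cobalt hydride, with H6 and P1 in the axial sites and the alkene and carbonyls in the equatorial plane. It reasoned that the alkene lay across the path of the hydride, that it had to turn while H6 bent away from P1 until C5, C4, Co6 and H6 came nearly into a plane, and that this turning cost energy by weakening back-donation from the metal. It judged that the donating phosphine made the metal electron-rich and pushed the hydride toward the alkene, while the carbonyls kept the metal able to accept charge. It expected a moderate barrier, rotation penalty included, because cobalt-hydrogen insertions were usually easy, the substituent on the alkene was remote and the bulky phosphine favoured the loss of a coordination site. For the product, an unsaturated linear alkyl, it reasoned that a strong carbon-hydrogen bond and a cobalt-carbon bond replaced the hydride and the alkene hold, with a beta carbon-hydrogen contact or the pendant ring partly filling the vacant site, and it called the step slightly downhill. It placed the saddle point early to central, with Co6-H6 stretched only a little and C5-H6 still long.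

Now the calculation. Barriers count from the first minimum, as gas-phase electronic energy. The path passes through a saddle point 5.2 kcal/mol above the start. The barrier rests on one starting conformer. For the barrier the guess came to 12.0 kcal/mol, 6.8 kcal/mol too high. The step ends 1.4 kcal/mol above its start, and that leaves a return barrier of 3.8 kcal/mol. On end minus start the forecaster said -3.0 kcal/mol, which is 4.4 kcal/mol too low.

Follow the moving hydrogen first. At the saddle point C5-H6 is 1.64 Å, in the second minimum 1.24 Å. The forecast of 1.68 Å for C5-H6 at the transition state came out 0.04 Å too long. At the saddle point Co6-H6 is 1.49 Å; it is 1.46 Å in the first minimum and 1.61 Å in the second minimum. On Co6-H6 in the transition state the forecaster said 1.51 Å, which is 0.02 Å too long. The angle C4-Co6-H6 measures 88° in the transition state. Now the alkene carbons. Co6-C5 runs from 2.10 Å in the first minimum to 2.11 Å at the saddle and to 2.13 Å in the second minimum. At the saddle point Co6-C4 is 2.07 Å, in the second minimum 1.98 Å. In the first minimum C5-C4 is 1.39 Å, at the transition state 1.40 Å, in the second minimum 1.47 Å. Then the remaining ligands on the metal. Co6-P1 is 2.23 Å in the first minimum, 2.18 Å at the saddle point and 2.14 Å in the second minimum. Co6-C3 moves from 1.77 Å in the first minimum to 1.80 Å in the transition structure and to 1.82 Å in the second minimum.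

Last, the fine print. All three points were calculated with paired spins, as a singlet. The electronic energies hold no zero-point energy, while a hydrogen moves in this step. One arrangement of the ligands was computed. Just this step of the cycle was computed. No other reactive group of the molecule was tested. The calculation did not choose which carbon ends on cobalt; the drawing set it.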